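`C[C:9](C[C:5](N)([NH2:8])[CH2:4]O)=[O:3]`

The bonds to account for are C4-C9 and O3-H8, which have to be made, and C5-C4 and N8-H8, which have to be broken, in this reaction: `C[C:9](C[C:5](N)([NH2:8])[CH2:4]O)=[O:3]>>[H]/[N:8]=[C:5](\N)C[C:9](C)([OH:3])[CH2:4]O`. What changes in this step is this: a carbon-carbon bond forms, a hydrogen-oxygen bond forms, a carbon-carbon bond breaks, a hydrogen-nitrogen bond breaks, a carbon-nitrogen single bond becomes a double bond and a carbon-oxygen double bond becomes a single bond; the class of this step holds steps that start from one molecule, taken from a public data set and computed anew, that share one pattern of such changes with it. Membership goes by the changing bonds and by which of them share an atom, not by what else the molecule bears; the largest member has 10 non-hydrogen atoms.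

The starting material is one open-chain molecule, a methyl ketone with its carbonyl carbon at C9 and the carbonyl oxygen at O3, which carries no hydrogen. A methylene group links C9 to C5. C5 has no hydrogen and carries four single bonds: one to that methylene group, two to amino groups, and one to C4. One of the amino groups has N8 as its nitrogen, and H8 is one of the two hydrogens on N8. C4 is the carbon of a hydroxymethyl group.

The two bonds that break start from the neighbouring atoms C5 and N8, and the two that form end on the neighbouring atoms C9 and O3. C5-C4 breaks and C4-C9 forms, and the hydroxymethyl group ends up on C9. N8-H8 breaks and O3-H8 forms. C5-N8 rises to a double bond, and C9-O3 drops to a single bond. At the saddle point, C4, C5, N8, H8, O3 and C9 form a ring of six atoms.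

New in the product are an amidine at C5, with one hydrogen left on N8, and a tertiary alcohol at C9, with O3 as its hydroxyl oxygen.

In this class one molecule passes through the saddle point; level, geometries and harmonic frequencies: B3LYP-D3(BJ)/def2-SVP; an ideal gas, 298.15 K, 1 atm; barriers count from the minimum at the reactant end of the path. To the electronic barrier are added the changes in zero-point energy and thermal enthalpy and the entropy term, which is minus the temperature times the change in entropy. This step's barrier goes from 58.8 kcal/mol in electronic energy to 57.0 kcal/mol in free energy: by -1.8 kcal/mol. 53 of this class's steps give a median correction of -2.5 kcal/mol; their middle four fifths span -3.8 kcal/mol to -1.2 kcal/mol; the step told here lies inside that range. Taking 2.5 kcal/mol off the electronic barrier of each of these steps gave the one in free energy to within 1.3 kcal/mol in at least four cases in five: the margin to keep. Here: 58.8 kcal/mol less 2.5 kcal/mol leaves 56.3 kcal/mol, against 57.0 kcal/mol computed: 0.7 kcal/mol apart, inside the margin. This step's electronic barrier is better taken from ωB97M-V/def2-TZVP, which on the same geometries gives 67.0 kcal/mol.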